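Which bonds have to be made and broken in `C[C@H:8]1[CH:5]=[C:6](Cl)[CH2:2][O:4][C:1]1=O>>C/[CH:8]=[CH:5]\[C:6](Cl)=[CH2:2].O=[C:1]=[O:4]`?

As drawn, from left to right, this step is a retro-hetero-Diels-Alder loss of carbon dioxide from a 3,6-dihydro-2-pyranone to a diene.

What stands on the left? One molecule: a ring of six atoms that holds an ester group and one carbon-carbon double bond.

What stands on the right? Two molecules: the open-chain diene `C=C(Cl)/C=C\C` and carbon dioxide `O=C=O`.

Which bonds are gone? C8-C1 breaks. C2-O4 breaks. The ring is open on the right, and C1 and O4 stand in carbon dioxide.

Which bonds are new? No two atoms that are unbonded on the left are bonded on the right. The new bonds are double bonds between atoms already joined: C8-C5 rises to a double bond, C6-C2 rises to a double bond, and O4-C1 rises to a double bond. C5-C6 drops to a single bond.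

What sits at the reacting atoms? A methyl group stands on C8, a stereocentre on the left. Chlorine stands on C6. On the right, C8-C5 is drawn cis.

Both reaction energies are differences between the separate, relaxed molecules of the two sides, product side less reactant side; throughout this class one molecule becomes two; the geometries, the harmonic frequencies and the energies all come from one level, B3LYP-D3(BJ)/def2-SVP in the gas phase.

This step's reaction energy: 2.3 kcal/mol in electronic energy, -1.5 kcal/mol with zero-point energy; the correction is -3.8 kcal/mol.

Splitting one molecule into two turns some vibrations into free motion; each vibration holds zero-point energy even at absolute zero, and the product side carries less of that energy.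

For the 8,144 computed steps of whatever class in which one molecule becomes two, the largest with 24 non-hydrogen atoms, the middle one of the corrections is -3.8 kcal/mol; four in five stay between -5.0 kcal/mol and -2.4 kcal/mol; for any such step of a class not counted here: take 3.8 kcal/mol off its electronic reaction energy; margin 1.4 kcal/mol.

The 492 steps counted for this class have their median correction at -3.6 kcal/mol, and four in five of the corrections lie between -3.9 kcal/mol and -3.3 kcal/mol; this step's own correction lies inside that range.

On a further step of the class the estimate of the reaction energy with zero-point energy is its electronic reaction energy less 3.6 kcal/mol, give or take 0.3 kcal/mol (how far that range reaches from its median); such a margin covers the correction alone and says nothing of how accurate either reaction energy is.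

On this step the rule by the count of molecules gives -1.5 kcal/mol, which is the computed value to the tenth.

By the class's rule the estimate is 2.3 kcal/mol less 3.6 kcal/mol, or -1.3 kcal/mol: a gap of 0.2 kcal/mol to the computed -1.5 kcal/mol, inside that rule's margin of 0.3 kcal/mol; on this step the rule by the count of molecules is the closer of the two.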